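I start with what is drawn. The ethyl member is `CC[S@@:8](=[O:7])[S:1][CH2:4]c1ccccc1`. The pentafluorophenyl member is `[O:7]=[S@:8]([S:1][CH2:4]c1ccccc1)c1c(F)c(F)c(F)c(F)c1F`. Each has S8 with a double bond to O7 and a single bond to S1. S1 carries C4, and C4 bears a phenyl ring and H4. One thing differs: the group on S8, ethyl in one member and pentafluorophenyl in the other. That group sits directly on an atom that loses a bond.

Now the step as drawn for the ethyl member: `CC[S@@:8](=[O:7])[S:1][CH2:4]c1ccccc1>>CC[S:8][OH:7].c1ccc([CH:4]=[S:1])cc1`. H4 moves from C4 to O7. S1-S8 breaks. C4-S1 rises to a double bond and S8-O7 drops to a single bond. The pentafluorophenyl member has the same bonds changing. At the transition state the reacting atoms O7, H4, C4, S1 and S8 form a ring of five atoms.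

From the structures one would expect two effects pulling against each other. The pentafluorophenyl group should lower the basicity of O7. The forecaster reasoned that electron density would gather on S8 and O7 once S1-S8 breaks. The forecaster argued that the fluorinated ring would stabilise that negative character, and that the ethyl group would destabilise it. The forecaster judged that this would outweigh the loss of oxygen basicity. The forecaster expected the pentafluorophenyl member to have the lower barrier, and it guessed a size for the gap.

Energies are given in electronic energy at ωB97M-V/def2-TZVP//B3LYP-D3(BJ)/def2-SVP in the gas phase and a barrier is counted from the reactant at its lowest located minimum, unless something else is named. The blind forecast that the pentafluorophenyl member would have the lower barrier does not hold: the barrier in electronic energy above the reactant at its lowest located minimum at ωB97M-V/def2-TZVP//B3LYP-D3(BJ)/def2-SVP in the gas phase for the ethyl member, 26.6 kcal/mol, is lower than that for the pentafluorophenyl member, 28.3 kcal/mol. On the size of the gap, the blind forecast of 3.0 kcal/mol for the gap by which the pentafluorophenyl member would lie below the other, both barriers taken in electronic energy above the reactant at its lowest located minimum at ωB97M-V/def2-TZVP//B3LYP-D3(BJ)/def2-SVP in the gas phase, came out 4.7 kcal/mol too large. From one member to the other, the barrier in electronic energy above the reactant at its lowest located minimum at ωB97M-V/def2-TZVP//B3LYP-D3(BJ)/def2-SVP in the gas phase of the ethyl member lies 1.7 kcal/mol below that of the pentafluorophenyl member.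

Now I look at each transition state. Bond orders are Wiberg bond orders in the IAO basis and charges are IAO charges, at B3LYP-D3(BJ)/def2-SVP. The transition state is central in both members.

S1-S8 sits on the changed atom. I ask about it next. The two members are about the same in the share of its change in bond order that S1-S8 has made, the charge on H4, the charge on C4, the charge on S1 and the charge on O7, all at the transition state.

Then the oxygen end of the hydrogen transfer. The share of its change in bond order that H4-O7 has made at the transition state of the pentafluorophenyl member, 47%, is smaller than that at the transition state of the ethyl member, 53%. Then the carbon end, where the share of its change in bond order that H4-C4 has made at the transition state of the pentafluorophenyl member, 49%, is smaller than that at the transition state of the ethyl member, 56%.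

I compare the bonds inside each member. At the transition state of the ethyl member, H4-C4 and H4-O7 are about equally far along. At the transition state of the pentafluorophenyl member, H4-C4 and H4-O7 are about equally far along. At the transition state of the pentafluorophenyl member, H4-O7 and S1-S8 are about equally far along.

I go back to S8, the atom that carries the group. The charge on S8 at the transition state of the pentafluorophenyl member, 0.76 e, is more positive than that at the transition state of the ethyl member, 0.69 e.

Where does the step end? The reaction energy in electronic energy between the separate, relaxed molecules of the two sides at ωB97M-V/def2-TZVP//B3LYP-D3(BJ)/def2-SVP in the gas phase for the pentafluorophenyl member, 15.5 kcal/mol, is lower than that for the ethyl member, 19.0 kcal/mol.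

One more pair of barriers remains. The barrier in electronic energy above the reactant at its lowest located minimum at B3LYP-D3(BJ)/def2-SVP in the gas phase for the ethyl member, 15.0 kcal/mol, is lower than that for the pentafluorophenyl member, 17.5 kcal/mol.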